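What could the forecaster see, and what was hidden from it? It saw the drawn structures, `[H]/N=C(\C[CH:6]=[O:5])[CH:8]([CH3:4])[OH:2]` going to `[H]/N=C(/C=O)CC(C)O`, the bonds that change, and the question asked. It saw no energy, no length and no bond order.

The structures alone say this much. The methyl carbon C4 sits on the carbinol carbon C8, which also carries the hydroxyl oxygen O2 with its hydrogen H2. On the other arm of the imine carbon, past a methylene group, stands the aldehyde carbon C6 with its oxygen O5. C4-C8 breaks and C6-C4 forms; O2-H2 breaks and O5-H2 forms. The alcohol and the aldehyde thereby change places. The reacting atoms C4, C8, O2, H2, O5 and C6 make up a ring of six atoms at the transition state.

How high would the climb be? The forecaster reasoned that a methyl group migrates poorly, since its bonding orbital is directional and should bridge two carbons badly. It thought that the imine between the two arms would give the transition state no great support. A very high barrier was therefore expected.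

Where would the hydrogen stand? The forecaster judged the reaction to be close to thermoneutral and the heavy-atom motion to be coupled to the hydrogen transfer through the ring. H2 was expected roughly midway between the two oxygens, a shade closer to O2. The transition state as a whole was expected to be central.

Now the geometry, which has to be known before anything else. At the start the optimised structure has O2-H2 measuring 0.97 Å at the reactant end of the path. At the saddle point the same contact appears as O2-H2 measuring 1.22 Å at the transition state. On that distance, the forecast of 1.18 Å for O2-H2 was 0.04 Å too short, which counts as a hit. The receiving side comes next, with O5-H2 measuring 1.17 Å. The forecast of 1.28 Å for O5-H2 was 0.11 Å too long, which counts as a hit. What of the two carbon contacts of the methyl group? The saddle point shows C4-C8 measuring 2.20 Å and C6-C4 measuring 2.21 Å.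

Lengths do not say how far a bond has changed, and for that a definition is needed: by bond order is meant the Wiberg bond order in the IAO basis, by charge the IAO charge, at B3LYP-D3(BJ)/def2-SVP. For the two bonds to hydrogen, O2-H2 has made 55% of its change in bond order at the transition state, and O5-H2 has made 53% of its change in bond order. For the two bonds of the methyl carbon, C4-C8 has made 61% of its change in bond order, and C6-C4 has made 40% of its change in bond order. Over the whole set, on average the four forming and breaking bonds stand at 52% of their change in bond order. Regarding the place of the saddle point on the path, the blind forecast that the transition state would be central holds: the transition state is central.

What remains is the energy, and a convention must come before it: unless something else is named, an energy here is an electronic energy at ωB97M-V/def2-TZVP on geometries from B3LYP-D3(BJ)/def2-SVP in the gas phase, and a barrier is counted from the minimum at the reactant end of the path. How do the two ends compare? The computed path has a reaction energy in electronic energy between the minima at the two ends of the path at ωB97M-V/def2-TZVP//B3LYP-D3(BJ)/def2-SVP in the gas phase that comes to -0.3 kcal/mol. How high is the saddle point between them? One functional yields a barrier of 70.1 kcal/mol in electronic energy above the minimum at the reactant end of the path at M06-2X/def2-TZVP//B3LYP-D3(BJ)/def2-SVP in the gas phase. The reference treatment arrives at a barrier of 70.5 kcal/mol in electronic energy above the minimum at the reactant end of the path at ωB97M-V/def2-TZVP//B3LYP-D3(BJ)/def2-SVP in the gas phase. Against this height, the blind forecast of 55.0 kcal/mol for the barrier in electronic energy above the minimum at the reactant end of the path at ωB97M-V/def2-TZVP//B3LYP-D3(BJ)/def2-SVP in the gas phase was 15.5 kcal/mol too low.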